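How high a barrier stands between this aryl radical and its ring-closed product? Here is the step as drawn: `C(CNC(c1c(OC[CH:5]=[CH2:1])[c:2]c(-c2cc(F)ccc2)cn1)=O)(=O)O>>c1(cccc(F)c1)-c1cnc(C(NCC(=O)O)=O)c2OC[C@H:5]([c:2]12)[CH2:1]`. In kind, the step is a five-membered ring closure by an aryl radical on an allyl group.

Take the left side. C2 is the pyridine ring carbon that carries the radical. One neighbour of C2 bears a fluorophenyl group, and the other neighbour bears the oxygen of the allyl group. That oxygen is joined through a methylene group to C5, and C5 is double-bonded to the terminal carbon C1. On the next ring carbon, beside the ring nitrogen, sits an amide side chain that finishes in a carboxylic acid.

Now the right side. C5-C2 forms, and C1-C5 becomes a single bond. Nothing drawn breaks. The unpaired electron sits on C1, a methylene end. The new ring holds five atoms, one of them the oxygen.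

The drawing leaves two questions open. How close are C2 and C5 at the transition state, and how much has the double bond stretched there? In the reactant, the alkene has C1-C5 at 1.32 Å at the start of the path. The transition state shows C5-C2 of length 2.31 Å in the transition structure and a C1-C5 distance of 1.35 Å at the saddle point. The product has C5-C2 of length 1.52 Å at the product end of the path and a C1-C5 distance of 1.49 Å in the path's last minimum.

What does reaching that transition state cost? For the energies, gas-phase electronic energy is meant, counted from the path's first minimum. Behind the energies and geometries stands a neural network potential, OrbMol v2. The computation shows a 3.1 kcal/mol barrier for closing this ring. And once the ring is shut, how far below the reactant does the product lie? The step comes out with a -33.6 kcal/mol reaction energy between the two end minima. The barrier is that of one starting conformer. The potential stands in for ωB97M-V in def2-TZVPD.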